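Let us put the reactant on the board, with every bond still as drawn: `CC(N)C[C:5](=O)[C:4](C)=[O:2]`. We have two carbonyl carbons side by side, C5 and C4. C4 carries a methyl group and the oxygen O2. C5 carries its own oxygen and the methylene group that runs on to the carbon with the amino group and the terminal methyl group. That side chain appears unchanged on both sides of the arrow, so we can leave it alone and keep our eyes on three atoms.

Now the product next to it: `CC(N)C[C:5](=O)/[O+:2]=[C-:4]/C`. Here O2 sits between the two carbons. It is drawn with a positive formal charge, and C4 with a negative one. Reading one drawing against the other, C5-O2 forms and C5-C4 breaks. The acyl carbon C5 leaves C4 and ends up on the oxygen that C4 carries. C5, C4 and O2 are the only atoms involved, so the reacting atoms make a ring of three at the transition state.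

What do we want to know? How many stages does the path have? Where on it does the transition state lie? How do C5-O2 and C5-C4 stand there, in length and in bond order? How high is the top? And where does the energy stand when the bond changes are done?

Two conventions go on the board for everything that comes: bond orders are Wiberg bond orders in the IAO basis, and the level is B3LYP-D3(BJ)/def2-SVP in the gas phase and the energies are given in electronic energy, unless something else is named; a barrier is counted from the minimum at the reactant end of the path.

We start with the shape of the path, and the calculation gives a plain answer: the path has a single stage. There is then one top to find, and we walk from the reactant end toward it, watching the three-membered ring.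

At the top we look at the two distances from C5, one to O2 and one to C4. The calculation finds that at 58% of the stretch of the path in which the bonds change the electronic energy at B3LYP-D3(BJ)/def2-SVP in the gas phase is 66.2 kcal/mol above the minimum at the reactant end of the path, with C5-O2 at 1.61 Å (bond order 0.56), C5-C4 at 1.87 Å (0.42). As for the place of that point, judged by how far the bond changes have come, the transition state is central.

Each of the two bonds also has its own marker along the way. For the bond to oxygen, C5-O2 reaches half of its change at 50% of the stretch of the path in which the bonds change. For the bond between the two carbons, C5-C4 reaches half of its change at 56% of that stretch.

Now the height itself. For the climb the calculation gives a barrier of 66.2 kcal/mol in electronic energy above the minimum at the reactant end of the path at B3LYP-D3(BJ)/def2-SVP in the gas phase. On the same geometries, the second level gives a barrier of 63.7 kcal/mol in electronic energy above the minimum at the reactant end of the path at ωB97M-V/def2-TZVP//B3LYP-D3(BJ)/def2-SVP in the gas phase.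

We step over the top and go on toward the product end. What to look at there is the same pair of distances, and beside them the energy of a structure drawn with two formal charges. Close to the end of the stretch, the calculation finds that at 99% of the stretch of the path in which the bonds change the electronic energy at B3LYP-D3(BJ)/def2-SVP in the gas phase is 57.6 kcal/mol above the minimum at the reactant end of the path, with C5-O2 at 1.46 Å (bond order 0.80), C5-C4 at 2.19 Å (0.05).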